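The step is drawn here: `[RhH2+:8]<-1<-2(<-[P:2](C)(C)c3ccccc3[P:4]1(C)C)(<-[OH:6]C)<-[CH:3](=[CH2:7]2)[C@@H]1C(C(Oc2c1c(OC)cc(OC)c2)=[O:1])=C>>[RhH+:8]<-1(<-[OH:6]C)([C@@H:3]([C@H]2c3c(cc(cc3OC(C2=C)=[O:1])OC)OC)[CH3:7])<-[P:4](C)(C)c2c([P:2]1(C)C)cccc2` The walk begins at the benzene ring, which bears methoxy groups and shares an edge with a lactone ring. The ring oxygen of the lactone leads to the carbonyl carbon, whose carbonyl oxygen is O1. Beside that carbon stands a ring carbon with an exocyclic methylene group, and next to it the ring carbon that carries the vinyl group. Its alkene C3-C7 reaches Rh8 and is held side-on. What happens here is a hydride shift from a cationic rhodium dihydride to the end carbon of a bound alkene. At the metal the drawing shows H8 together with a second hydride, and P2 and P4 sit on neighbouring carbons of a benzene ring, each with methyl groups, closing a chelate ring around Rh8. The ligands on Rh8 at the start include bis(dimethylphosphino)benzene and methanol. The oxygen of the alcohol carries H6, and this hydrogen faces the substrate. The neural network potential OrbMol v2 provided energies and structures. The whole is a singly charged cation, taken without a counterion. C7-H8 forms, and Rh8-H8 and Rh8-C7 pass into an agostic contact. Though it is not drawn, at the end H8 and C7 are still held by Rh8, an agostic contact.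

The drawing leaves several matters open. Must the alkene turn before H8 can reach C7? The alkene starts lined up with the bond from Rh8 to H8, so no turn is in the barrier. How far does H8 travel from the metal, and how firmly does it end up on C7? In the first minimum Rh8-H8 is 1.58 Å, at the transition state 1.61 Å, in the second minimum 1.86 Å, and in the second minimum C7-H8 stands at 1.17 Å. The saddle-point length of C7-H8 is left out, as the method fixes it less well. Does C7 let go of Rh8 early? Rh8-C7 measures 2.23 Å in the transition state, against 2.24 Å in the first minimum and 2.33 Å in the second minimum. What becomes of C3 and of its bond to C7? At the transition state Rh8-C3 is 2.18 Å, in the second minimum 2.09 Å, and in the first minimum C3-C7 is 1.38 Å, at the transition state 1.42 Å, in the second minimum 1.50 Å. How do the phosphorus atoms respond? In the first minimum Rh8-P4 is 2.36 Å, at the transition state 2.32 Å, in the second minimum 2.23 Å, and at the saddle point Rh8-P2 measures 2.29 Å; it is 2.25 Å in the first minimum and 2.34 Å in the second minimum. Does H6 stay on O1 along the path? In the first minimum H6···O1 is 1.8 Å, at the transition state 1.7 Å, in the second minimum 1.8 Å.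

How are the energies obtained, and what do they leave aside? OrbMol v2 aims to copy ωB97M-V/def2-TZVPD; a small network trained at that level on similar steps corrected its electronic energies. Electronic energies hold no zero-point energy, while a hydrogen moves in this step. The measure is gas-phase electronic energy, from the starting form. The path from the first minimum to the transition state crosses a barrier that comes to 2.7 kcal/mol. One initial conformer underlies the barrier. The step ends 4.3 kcal/mol below its start, and the second minimum faces a return barrier of 7.0 kcal/mol. How firm is this picture? In one direction, forward or back, the barrier is near the error of the method. Were other arrangements around Rh8 examined? Forms with the ligands rearranged were not computed.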